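Notes for later, the bicyclic bis-azo compound. What has to be made and broken here: `COC(=O)O[C@H]1C[C@@H:2]2[N:8]=[N:4][C@@:9]1(C)[N:3]=[N:1]2>>COC(=O)O[C@H]1C[CH:2]=[N:8][N:4]=[C:9]1C.[N:1]#[N:3]`. C9-N3 and N1-C2 break. Nothing forms between atoms that start out unbonded, and everything else is a change of bond order. C9-N4 rises to a double bond. C2-N8 rises to a double bond. N8-N4 drops to a single bond. N3-N1 rises to a triple bond, and that pair of nitrogens leaves as dinitrogen.

Now read the reactant, `COC(=O)O[C@H]1C[C@H:2]2[N:1]=[N:3][C@:9]1(C)[N:4]=[N:8]2`. C2 and C9 are the bridgeheads, and three bridges of two atoms each run between them, eight ring atoms in all. One bridge is N1 and N3, with N1 on C2 and N3 on C9. One is N8 and N4, with N8 on C2 and N4 on C9. The third is carbon: a methylene on C2, then a ring carbon on C9 that bears the methyl carbonate group. C2 carries a hydrogen and C9 a methyl group.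

The two azo bridges are drawn alike, each a nitrogen-nitrogen double bond, and the step treats them differently: N1 and N3 go, N4 and N8 stay. What stays is the six-membered ring of `COC(=O)O[C@H]1C[CH:2]=[N:8][N:4]=[C:9]1C`, made up of C2, N8, N4, C9, the carbonate-bearing carbon and the methylene. The other product is `[N:1]#[N:3]`. C2 and C9 are stereocentres as drawn in the reactant and carry no stereo mark in the product, while the carbonate-bearing carbon keeps its mark. Curved arrows for this need three arrows, running through the six atoms C9, N3, N1, C2, N8 and N4.

All of it happens in the same step, which leaves one question: how high is its saddle point?

No structure was relaxed in a solvent: each number there rests on single points at the gas-phase geometries and is set against the gas phase; energies are electronic, at B3LYP-D3(BJ)/def2-SVP, the barrier counted from the minimum at the reactant end of the path; 0.5 kcal/mol or less counts as about the same. The calculation finds a barrier of 8.5 kcal/mol in the gas phase for this loss of dinitrogen. The conductor-like model raises the barrier by 0.1 kcal/mol in acetonitrile and raises it by 0.1 kcal/mol in toluene: both count as about the same as in the gas phase. SMD raises the barrier by 0.5 kcal/mol in acetonitrile and raises it by 0.2 kcal/mol in toluene: both count as about the same as in the gas phase. Which of the two continuum models is used, the conductor-like one or SMD, moves the barrier by no more than 0.5 kcal/mol for either solvent. By charge is meant the IAO charge. The labelled atoms are the bridgeheads C2 and C9 and the four azo nitrogens N1, N3, N4 and N8: C9-N3 and N1-C2 break, C9-N4 and C2-N8 rise to double bonds, N3-N1 rises to a triple bond, and N8-N4 drops to a single bond. The labelled atoms bear about as much charge, whatever its sign, at the transition state as at the reactant end of the path. Of every 100 steps computed alike whose labelled atoms bear about as much charge, signs aside, at the transition state, acetonitrile in the conductor-like model lowers the barrier in 51, leaves it about the same in 33 and raises it in 16: this step is one of the 33 with about the same barrier; in SMD acetonitrile leaves this step's barrier about the same.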